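What does this step make of its two molecules, and which bonds separate its two sides? In `F/[CH:8]=[CH:4]/[CH:9]=[CH2:1].O=C[C:7](Br)=[CH2:2]>>O=C[C@@:7]1(Br)[CH2:1][CH:9]=[CH:4][C@H:8](F)[CH2:2]1`, fluorine sits on C8, one end of the four-carbon chain, and the other end, C1, is a methylene carbon; bromine and a formyl group both sit on C7, whose double-bond partner C2 is a methylene carbon. The step drawn here, read from left to right, is a Diels-Alder reaction. The left side holds two molecules. The diene `[CH2:1]=[CH:9]/[CH:4]=[CH:8]/F` carries its double bonds at C1-C9 and C4-C8, on either side of the single bond C9-C4, and C4-C8 is drawn trans, with fluorine and C9 on opposite sides. The dienophile `[CH2:2]=[C:7](Br)C=O` has its reacting double bond at C7-C2. The right side holds one molecule, `O=C[C@@:7]1(Br)[CH2:1][CH:9]=[CH:4][C@H:8](F)[CH2:2]1`. Two bonds form: C1-C7 joins the methylene end of the diene to the carbon bearing bromine and the formyl group, and C8-C2 joins the fluorine-bearing carbon to the methylene end of the dienophile. These new bonds close a ring of six atoms, running C7, C1, C9, C4, C8, C2. C1-C9 drops to a single bond, C4-C8 drops to a single bond, C7-C2 drops to a single bond, and C9-C4 rises to a double bond. C7 and C8 are the two stereocentres of the product as drawn. Each reaction energy is the difference between the separate, relaxed molecules of the two sides: what the product side has, less what the reactant side has; everything here is at B3LYP-D3(BJ)/def2-SVP in the gas phase, the geometries and harmonic frequencies too; in this class two molecules become one; 298.15 K, every species an ideal gas at 1 atm. This step has an electronic reaction energy of -47.7 kcal/mol; in free energy it stands at -28.6 kcal/mol: a correction of +19.1 kcal/mol. By itself the entropy term is +15.3 kcal/mol: of two molecules' translation and rotation only one molecule's is left in the product; beside the entropy term stands +3.8 kcal/mol of zero-point energy and thermal enthalpy. Across all classes, over 22,021 computed steps in which two molecules become one (none larger than 28 non-hydrogen atoms), the median correction is +18.1 kcal/mol, four in five from +16.1 kcal/mol to +19.7 kcal/mol; where no class is known, add 18.1 kcal/mol to the electronic reaction energy and keep a margin of 2.0 kcal/mol. The margin is too narrow for some kinds of joining, though, whose correction is only about 15 kcal/mol. In this one class 4,078 steps are counted: median correction +18.9 kcal/mol, four fifths of them between +17.3 kcal/mol and +19.7 kcal/mol; this step's own correction lies inside that range. The class's rule gives a further step's reaction energy in free energy as its electronic reaction energy plus 18.9 kcal/mol, give or take 1.6 kcal/mol, that range's farthest reach from its median; the two margins come from how far the corrections scatter; the error of the level itself is in neither. Worked on this step, the rule by the count of molecules gives -29.6 kcal/mol; computed: -28.6 kcal/mol; 1.0 kcal/mol apart, inside the count's margin of 2.0 kcal/mol. By the class's median, -47.7 kcal/mol plus 18.9 kcal/mol, the estimate for this step is -28.8 kcal/mol: a gap of 0.2 kcal/mol to the computed -28.6 kcal/mol, inside the class's margin of 1.6 kcal/mol; on this step the class's rule is the closer of the two.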